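`c1ccc([C:6]#[N+:4][S-:8])cc1.COC[C:3]#[CH:7]>>COC[c:3]1[c:6](-c2ccccc2)[n:4][s:8][cH:7]1`

`c1ccc([C:6]#[N+:4][S-:8])cc1.CCO[C:3]#[CH:7]>>CCO[c:3]1[c:6](-c2ccccc2)[n:4][s:8][cH:7]1`

Read from left to right, both reactions drawn here are of one class: each is a 1,3-dipolar cycloaddition of a nitrile sulfide to an alkyne.

Both reactions share the nitrile sulfide partner: a phenyl group stands on C6, C6 is triple-bonded to N4, and N4 is bonded to S8. N4 carries the formal positive charge and S8 the formal negative one. Both also share the alkyne unit C3-C7, whose end carbon C7 bears a hydrogen. In each reaction two bonds form, C6-C3 and S8-C7, and none breaks. C6-N4 and C3-C7, each drawn triple in the reactants, become bonds of the new ring. Each product holds a five-membered isothiazole ring. Its atoms run S8, N4, C6, C3, C7 and back to S8. The one group that differs stands on C3, an end of the new bond C6-C3, and thus directly on a reacting atom. In the methoxymethyl member that group is attached through its methylene carbon, which carries the oxygen of a methyl ether. In the ethoxy member it is attached through an oxygen atom, which carries an ethyl chain. Phenyl remains on C6 and hydrogen on C7 in both products; C3 carries the methoxymethyl group in the product of the methoxymethyl member and the ethoxy group in that of the ethoxy member.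

Gaps of 1.0 kcal/mol or less are left uncalled; one set of geometries, from the gas phase, serves both media; for either member a barrier is the height above the separated molecules; every barrier below is an electronic energy at B3LYP-D3(BJ)/def2-SVP. The barriers in the gas phase are 7.1 kcal/mol for the methoxymethyl member and 8.5 kcal/mol for the ethoxy member, a gap of 1.4 kcal/mol with the methoxymethyl member as the lower. In a conductor-like polarizable continuum model of toluene the barrier is 8.2 kcal/mol for the methoxymethyl member and 10.2 kcal/mol for the ethoxy member; the methoxymethyl member's is the lower by 2.0 kcal/mol. The barriers move by +1.1 kcal/mol for the methoxymethyl member and by +1.7 kcal/mol for the ethoxy member between the gas phase and the conductor-like model of toluene; the gap between the two, counted as the ethoxy member's barrier less the methoxymethyl member's, changes from +1.4 kcal/mol to +2.0 kcal/mol, by 0.6 kcal/mol. With 383 pairs of 291 reactions of this class counted, a gap moves by 0.1 kcal/mol in the median where a barrier moves by 1.2 kcal/mol (sizes alone), and by 0.3 kcal/mol or less in eight pairs of ten; where the gap is called in the gas phase, in 134 pairs, the order holds in the conductor-like model of toluene in 121, turns in none and is too close to call in 13; this pair is among those counted. As for a further pair of this class, the gap in the conductor-like model of toluene is usually found within 0.3 kcal/mol of the gap in the gas phase; a single barrier is another matter: its median move, 1.2 kcal/mol, is at least twice the gap's, 0.1 kcal/mol; these numbers are on the change of medium alone, not on how true the continuum model is. For this pair the gap's move is 0.6 kcal/mol: beyond the 0.3 kcal/mol that covers eight cases of ten; the order of the two holds, with the methoxymethyl member the lower in the gas phase as in the conductor-like model of toluene.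

How often such an estimate holds was counted on some computed cases of the class; for further cases it may hold less often.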